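The bonds to make and break stand in the drawing `C[Se@@:8](=[O:7])[C:4](C)(C)[CH2:9]C(F)F>>C[Se:8][OH:7].C[C:4](C)=[CH:9]C(F)F`: H9-O7 forms, H9-C9 breaks and C4-Se8 breaks. Let us read the left side slowly. Se8 carries a methyl group and O7, and it is joined to C4, which bears two methyl groups of its own. C9 is the neighbour of C4, and it carries H9 and a difluoromethyl group. On the right we have two separate molecules: `C[Se:8][OH:7]`, with the former H9 now on O7 and Se8-O7 dropping to a single bond, and `C[C:4](C)=[CH:9]C(F)F`, where C9-C4 rises to a double bond. The step drawn here, read from left to right, is a selenoxide syn elimination.

How high is the saddle point between these two sides? And how far does that number differ from one level to another? The calculation locates the saddle point and the minima on both sides at B3LYP-D3(BJ)/def2-SVP, and each other level we discuss is a single point on those geometries. The level is B3LYP-D3(BJ)/def2-SVP in the gas phase, the energies are given in electronic energy and a barrier is counted from the reactant at its lowest located minimum, unless something else is named.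

We write down the shifts before any barrier. We begin with the level that differs from the geometry's own in its basis set alone. Set against B3LYP-D3(BJ)/def2-SVP, B3LYP-D3(BJ)/def2-TZVP//B3LYP-D3(BJ)/def2-SVP raises the barrier, counted from the reactant at its lowest located minimum, by 3.4 kcal/mol; both barriers are in electronic energy in the gas phase. Next we take the level that has that same basis set with another functional. Set against B3LYP-D3(BJ)/def2-SVP, PBE0-D3(BJ)/def2-TZVP//B3LYP-D3(BJ)/def2-SVP raises the barrier, counted from the reactant at its lowest located minimum, by 4.8 kcal/mol; both barriers are in electronic energy in the gas phase. The third level differs from the geometry's own in functional and basis set both. Set against B3LYP-D3(BJ)/def2-SVP, M06-2X/6-31G(d)//B3LYP-D3(BJ)/def2-SVP raises the barrier, counted from the reactant at its lowest located minimum, by 6.4 kcal/mol; both barriers are in electronic energy in the gas phase.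

With the three shifts on the board, we turn to the barriers themselves and keep the same order. The geometry's own level opens the column with a 13.6 kcal/mol barrier at B3LYP-D3(BJ)/def2-SVP in the gas phase, in electronic energy, above the reactant at its lowest located minimum. Beneath it we write a 17.0 kcal/mol barrier at B3LYP-D3(BJ)/def2-TZVP//B3LYP-D3(BJ)/def2-SVP in the gas phase, in electronic energy, above the reactant at its lowest located minimum. The next line carries an 18.4 kcal/mol barrier at PBE0-D3(BJ)/def2-TZVP//B3LYP-D3(BJ)/def2-SVP in the gas phase, in electronic energy, above the reactant at its lowest located minimum. The column closes with a 20.0 kcal/mol barrier at M06-2X/6-31G(d)//B3LYP-D3(BJ)/def2-SVP in the gas phase, in electronic energy, above the reactant at its lowest located minimum.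

Now we leave the saddle point and ask a different question: what separates the reactant from the two product molecules once they stand apart? We start a second column, again from the geometry's own level, with a reaction energy of 3.5 kcal/mol at B3LYP-D3(BJ)/def2-SVP in the gas phase, in electronic energy, between the separate, relaxed molecules of the two sides. Beneath it goes a reaction energy of 2.3 kcal/mol at B3LYP-D3(BJ)/def2-TZVP//B3LYP-D3(BJ)/def2-SVP in the gas phase, in electronic energy, between the separate, relaxed molecules of the two sides. The next line holds a reaction energy of 6.7 kcal/mol at PBE0-D3(BJ)/def2-TZVP//B3LYP-D3(BJ)/def2-SVP in the gas phase, in electronic energy, between the separate, relaxed molecules of the two sides. The column closes with a reaction energy of 3.4 kcal/mol at M06-2X/6-31G(d)//B3LYP-D3(BJ)/def2-SVP in the gas phase, in electronic energy, between the separate, relaxed molecules of the two sides.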